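`CC(N[CH:5](C)C)[C:3](O)=[O:8]`

Two methyl groups, the hydrogen H5 and the amine nitrogen sit on C5 in the reaction `CC(N[CH:5](C)C)[C:3](O)=[O:8]>>CC1N[C:5](C)(C)[C:3]1(O)[OH:8]`, and C3 is a carboxyl carbon, with a hydroxyl group, the doubly bonded O8 and the alpha carbon around it. Its class: steps of two public data sets, computed anew, in which bonds between the same elements form, break and change their order in the same pattern.

What is the starting molecule? It is `C[CH:5](C)NC(C)[C:3](=[O:8])O`, the amino acid alanine with an isopropyl group on its nitrogen. C5 is the central carbon of that isopropyl group, and C3 is the acid carbon. The nitrogen and the alpha carbon lie between them, so three bonds separate C5 from C3 as drawn. The nitrogen bears one hydrogen, the alpha carbon bears one hydrogen and a methyl group, and the molecule carries no formal charge.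

Which bonds change? C5-H5 breaks and O8-H5 forms, so the hydrogen passes from carbon to oxygen. C5-C3 forms, a new carbon-carbon bond between the isopropyl carbon and the acid carbon. C3-O8 drops to a single bond.

Which atoms take part in the ring of the saddle point? In the calculated transition state, C5, C3, O8 and H5 form a ring of four atoms.

What stays outside the change? No bond at the nitrogen or the alpha carbon changes, and neither does the bond from C3 to its hydroxyl oxygen or either methyl group on C5.

What is new in the product? The molecule `CC1N[C:5](C)(C)[C:3]1(O)[OH:8]` holds a four-membered ring of one nitrogen and three carbons. C5 now bears no hydrogen, and C3 bears two hydroxyl groups.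

Gas phase, electronic energies, barriers from the minimum at the reactant end of the path; the geometries come from B3LYP-D3(BJ)/def2-SVP. At M06-2X/def2-TZVP this step's barrier is 88.2 kcal/mol, at ωB97M-V/def2-TZVP 87.6 kcal/mol: a move by -0.6 kcal/mol. Among the 95 steps of its class computed alike the median move is -0.4 kcal/mol; between -1.8 kcal/mol and +0.6 kcal/mol lie eight of ten: this step lies inside that span. Between M06-2X/def2-TZVP and ωB97M-V/def2-TZVP the class's median move is small, -0.4 kcal/mol: on a next step of this class computed alike it is the allowance that counts: 1.4 kcal/mol around the barrier at M06-2X/def2-TZVP with the median added, as in eight of ten or more of these steps. On this step itself 88.2 kcal/mol with the median added gives 87.8 kcal/mol, 0.2 kcal/mol from the 87.6 kcal/mol at ωB97M-V/def2-TZVP: within that allowance; without the median added the miss is 0.6 kcal/mol; this step is one of the 95 steps counted.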